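How far along its path does the saddle point of this step lie, and where does that put the step among others of its kind?

Let us start at the reactant end of the path, where every bond is still as drawn on the left of this scheme: `O=[C:9]1[CH2:7][C@:1](c2ccccc2)(c2cccnc2)[O:6]1>>O=[C:9]=[O:6].c1ccc([C:1](c2cccnc2)=[CH2:7])cc1`. The step drawn here, read from left to right, is a loss of carbon dioxide from a beta-lactone ([2+2] cycloreversion to an alkene).

Stay with the left-hand side for a while. The reactant is `O=[C:9]1[CH2:7][C@:1](c2ccccc2)(c2cccnc2)[O:6]1`. Its ring has four atoms, and you can walk round it in the order C1, C7, C9, O6, with O6 bonded back to C1. Take those atoms one at a time. C9 is the carbonyl carbon of the lactone: it carries a doubly bonded oxygen outside the ring, an oxygen that has no label, and it has single bonds to O6 and C7. C7 is a methylene carbon, with two hydrogens beside its two ring neighbours. C1 carries no hydrogen. Its four bonds go to O6, to C7, to a phenyl group and to a pyridine ring, and it is a stereocentre as drawn. The pyridine ring is attached through a carbon that has one further carbon between it and the ring nitrogen. O6 is the ring oxygen, bonded to C1 and C9. The molecule has no formal charges.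

Now the right-hand side, where two molecules stand. One is `O=[C:9]=[O:6]`, carbon dioxide, made up of C9, O6 and the carbonyl oxygen. The other is `c1ccc([C:1](c2cccnc2)=[CH2:7])cc1`, an alkene in which C1 keeps the phenyl group and the pyridine ring, and C7 is a methylene end.

Setting the two sides against each other tells you which bonds change. Two ring bonds break: C7-C9 and C1-O6. The first of these joins the methylene carbon to the carbonyl carbon, and the second joins the carbon bearing the two aryl groups to the ring oxygen. That cuts the ring into two fragments, C1 with C7 and C9 with O6. The two remaining ring bonds change as well: C7-C1 rises to a double bond, and O6-C9 rises to a double bond. The carbonyl oxygen stays doubly bonded to C9 throughout. C1 ends with three neighbours and is no longer a stereocentre. C9 ends with two neighbours, both of them oxygen.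

Energies are electronic, at B3LYP-D3(BJ)/def2-SVP in the gas phase, counted from the minimum at the reactant end of the path; how far a bond has come means the share made of its change in Wiberg bond order between the path's two ends. This step's barrier is 27.5 kcal/mol and its reaction energy -17.4 kcal/mol. At the saddle point C7-C9 measures 1.67 Å (bond order 0.70) and C1-O6 measures 2.29 Å (bond order 0.14). At the saddle point the two breaking bonds have come 56% of their way on the mean; its class, 142 steps computed alike, has a median of 59%, with eight of ten from 57% to 60%: this step lies at the lower edge of that span, within a point of its end. Up to a reaction energy of -14.7 kcal/mol, their median, these steps make up the more downhill half, with saddle points at a median of 59%; the other half at 59%: within a point of each other: in this class the two halves do not part; this step is of the more downhill half. Three classes, computed alike and ordered by their median reaction energies, each with that median and, behind it, the median of how far the bonds have come at its saddle points: an intramolecular Diels-Alder reaction, 166 steps: -36.3 kcal/mol, 35%; this step's class, 142 steps: -14.7 kcal/mol, 59%; an ester pyrolysis (syn elimination of an acid from a carboxylic or carbonic ester), 54 steps: +9.6 kcal/mol, 53%. In 0 of every 100 steps of this step's class the bond that stands in C7-C9's place is further along at the saddle point than the one in C1-O6's, in 98 the other way round; in 2 the two are level or no call can be made; in this step C1-O6 is the further along. In this step's class the bonds have come within 2 points of the class's median in eight of ten or more of the steps: so much to allow for on a next step of the class. On the same geometries the more reliable ωB97M-V/def2-TZVP gives this step a barrier of 34.9 kcal/mol.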